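Which groups sit on the reacting atoms of the two molecules in `N#CC[N:2]=[N+:3]=[N-:9].CC(=O)[C:6]#[CH:1]>>CC(=O)[c:6]1[n:9][n:3][n:2](CC#N)[cH:1]1`?

The step drawn here, read from left to right, is a 1,3-dipolar cycloaddition of an azide to an alkyne.

In the azide, N2 carries a cyanomethyl group: a methylene carbon joined to a cyano group. N3 is the middle nitrogen of the three, with a formal positive charge, and N9 is the terminal nitrogen, with a formal negative charge. In the alkyne, C6 carries an acetyl group and C1 carries one hydrogen.

Which new bonds join the two molecules? Two bonds form: N2-C1, from the substituted nitrogen to the carbon with the hydrogen, and N9-C6, from the terminal nitrogen to the carbon with the acetyl group.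

What becomes of the drawn multiple bonds? C1-C6 is triple in the alkyne, and N2-N3 and N3-N9 are double in the azide. All three stand as ring bonds in the product.

What ring results? The product has a five-membered ring of C1, C6, N9, N3 and N2.

Barriers are heights above the separated molecules; the level is B3LYP-D3(BJ)/def2-SVP throughout, and the kind of energy is electronic; the geometries are those optimised in the gas phase, and a solvent model enters by single-point energies on them. For this step a barrier of 10.8 kcal/mol in the gas phase stands beside one of 11.3 kcal/mol in a conductor-like polarizable continuum model of toluene: a change of +0.5 kcal/mol. In the class as counted, 486 steps, the median shift of the barrier is +1.1 kcal/mol; eight of ten lie between +0.6 kcal/mol and +1.7 kcal/mol; this step belongs to those counted and lies below that span. Where a further step of this class comes in, the class's rule gives that step's barrier in the conductor-like model of toluene as the one in the gas phase plus 1.1 kcal/mol, plus or minus 0.6 kcal/mol (so far does the span reach from its median); that margin is on the change of medium alone; the margin of this class is larger than half of its median shift (0.6 kcal/mol against 1.1 kcal/mol): in eight of ten counted steps the barrier shifts the same way, by +0.6 kcal/mol at one end and +1.7 kcal/mol at the other. Worked through for this step, 10.8 kcal/mol plus 1.1 kcal/mol equals 11.9 kcal/mol; computed in the conductor-like model of toluene, the barrier is 11.3 kcal/mol; the gap, 0.6 kcal/mol, lies inside the margin; had nothing been added, only 0.5 kcal/mol would lie between the two: this step is served better without the rule; a step past the span's end nearer the median may still be inside the margin, which goes by the longer side.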